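In the reactant `C[N+:5](C)([O-:6])[CH2:1]/[CH:8]=[CH:2]/C1OCCO1`, N5 carries two methyl groups, the oxygen O6 and the methylene carbon C1. As drawn, N5 bears the formal positive charge and O6 the formal negative one. C1 is joined to C8, and C8 is double-bonded to C2, so a three-carbon allylic unit stands on N5. C8 carries one hydrogen and lies between the two ends of that unit. The other end, C2, bears a hydrogen and a ring substituent. That ring has five members, two of them oxygen atoms, and both oxygens are bonded to the ring carbon at the point of attachment.

The reaction as drawn is `C[N+:5](C)([O-:6])[CH2:1]/[CH:8]=[CH:2]/C1OCCO1>>C[N:5](C)[O:6][C@@H:2](C1OCCO1)[CH:8]=[CH2:1]`. Read from the two sides, C2-O6 forms and C1-N5 breaks. C8-C1 rises to a double bond, and C2-C8 drops to a single bond. The two methyl groups and the ring are drawn alike on both sides, and the bond between nitrogen and oxygen stands on both sides as well. In the product, C2 carries four different groups: a hydrogen, O6, C8 and the ring. C1 has become the methylene end of a double bond. As drawn, from left to right, this step is a [2,3]-Meisenheimer rearrangement of an allylic amine oxide.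

What the drawings leave open concerns the path between these two structures, and it has to be put to the calculation. Here the level is B3LYP-D3(BJ)/def2-SVP in the gas phase, energies are told in electronic energy and a barrier is measured from the minimum at the reactant end of the path, save where something else is named. Bond orders are Wiberg bond orders in the IAO basis. The atoms to look at along the path are C2, O6, C1 and N5. Once 2% of the stretch of the path in which the bonds change lies behind, the electronic energy at B3LYP-D3(BJ)/def2-SVP in the gas phase has come to 3.5 kcal/mol above the minimum at the reactant end of the path; C2-O6 measures 2.67 Å (bond order 0.05), C1-N5 measures 1.63 Å (0.78).

Where does the transition state lie? 54% of the stretch of the path in which the bonds change lies before the transition state. Early or late is judged here by the bond orders: on average the two forming and breaking bonds have come 47% of their way at the transition state (early under 40%, late over 60%), which makes it central; the place on the way, in per cent of the stretch, is a second measure. How do C2-O6 and C1-N5 stand at the transition state? Once 54% of the stretch of the path in which the bonds change lies behind, the electronic energy at B3LYP-D3(BJ)/def2-SVP in the gas phase has come to 9.0 kcal/mol above the minimum at the reactant end of the path; C2-O6 measures 2.16 Å (bond order 0.31), C1-N5 measures 2.18 Å (0.33). How high is the climb to that structure? The calculation finds a barrier of 9.0 kcal/mol in electronic energy above the minimum at the reactant end of the path at B3LYP-D3(BJ)/def2-SVP in the gas phase. Beside it stands a barrier of 19.7 kcal/mol in electronic energy above the minimum at the reactant end of the path at ωB97M-V/def2-TZVP//B3LYP-D3(BJ)/def2-SVP in the gas phase.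

Do the two drawn bonds change together, or one after the other? Along the path C2-O6 lags behind C1-N5. In terms of progress, C1-N5 reaches half of its change at 45% of the stretch of the path in which the bonds change, and C2-O6 reaches half of its change at 68% of that stretch. C1-N5 is further along than C2-O6 at the transition state. The path has a single stage.

Now C2-O6 and C1-N5 once more, on the far side of the transition state. Once 97% of the stretch of the path in which the bonds change lies behind, the electronic energy at B3LYP-D3(BJ)/def2-SVP in the gas phase has come to 3.2 kcal/mol below the minimum at the reactant end of the path; C2-O6 measures 1.50 Å (bond order 0.86), C1-N5 measures 2.60 Å (0.04). At 97% of that stretch the path is not yet at its end: the energy there lies 13.3 kcal/mol above the minimum at the product end of the path. The calculation arrives at a reaction energy that comes to -16.5 kcal/mol in electronic energy between the minima at the two ends of the path at B3LYP-D3(BJ)/def2-SVP in the gas phase.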